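Exam question: in the step `C[NH:7][CH2:6][CH:1]=O>>C[N:7]=[CH2:6].O=[CH2:1]`, which bonds change between which atoms, how far and which way is the barrier corrected, and what margin is kept on a further step of this class?

At the saddle point C1, C6, N7 and H7 form a ring of four atoms, and every bond that changes lies in that ring. A carbon-hydrogen bond forms, a carbon-carbon bond breaks, a hydrogen-nitrogen bond breaks and a carbon-nitrogen single bond becomes a double bond: this step and the other members of its class, steps that start from one molecule, taken from two public data sets and computed anew, share this pattern of bonds. For the class it counts which bonds change and which of them share an atom, nothing else in the molecule; no member has more than 9 non-hydrogen atoms.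

The reactant `C[NH:7][CH2:6][CH:1]=O` is one open chain. C1 is an aldehyde carbon, double-bonded to oxygen and bearing one hydrogen of its own. C6 is a methylene group standing between C1 and N7. N7 is an amine nitrogen that bears H7 and a methyl group. H7 passes from nitrogen to carbon: N7-H7 breaks and the new bond C1-H7 forms. C6-C1 breaks, and the chain comes apart between the methylene carbon and the aldehyde carbon. C6-N7 rises to a double bond. The products are `[CH2:6]=[N:7]C`, an imine with its new double bond between N7 and C6, and `[CH2:1]=O`, formaldehyde, where C1 now bears the former H7 beside its own hydrogen and its oxygen.

In this class one molecule passes through the saddle point; level, geometries and harmonic frequencies: B3LYP-D3(BJ)/def2-SVP, gas phase; both barriers count from the minimum at the reactant end of the path. Vibrations keep half a quantum each even at absolute zero: the zero-point energy; its change on the way to the saddle point goes into the barrier. For this step the calculation gives 79.1 kcal/mol in electronic energy and 75.6 kcal/mol with zero-point energy: its correction is -3.5 kcal/mol. In the 163 steps counted for this class the median correction is -5.1 kcal/mol, four in five from -6.6 kcal/mol to -3.5 kcal/mol; this step's correction lies at the upper end of that range. With only the electronic barrier of a further step in hand: take off 5.1 kcal/mol, keep 1.6 kcal/mol as margin; at least four of five counted steps lay inside. Tried on this step: 79.1 kcal/mol with 5.1 kcal/mol taken off comes to 74.0 kcal/mol; the calculation gives 75.6 kcal/mol: 1.6 kcal/mol off, inside the margin.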